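Take the reaction as drawn: `Fc1ccc([C:5]#[N+:6][O-:3])cc1.CCO[C:1]#[CH:9]>>CCO[c:1]1[c:5](-c2ccc(F)cc2)[n:6][o:3][cH:9]1`. On one side you have the nitrile oxide `[O-:3][N+:6]#[C:5]c1ccc(F)cc1`, with a para-fluorophenyl group on C5. On the other side stands the alkyne `[CH:9]#[C:1]OCC`, with an ethoxy group on C1 and a hydrogen on C9. Two bonds form, C5-C1 and O3-C9.

Now the second reaction: `Fc1ccc([C:5]#[N+:6][O-:3])cc1.FC(F)(F)[C:1]#[CH:9]>>Fc1ccc(-[c:5]2[n:6][o:3][cH:9][c:1]2C(F)(F)F)cc1`. What has changed? The ethoxy group has become a trifluoromethyl group, giving the alkyne `[CH:9]#[C:1]C(F)(F)F`, and everything else stays as it was. The group sits directly on C1, an atom that gains a bond.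

What would you expect from these structures alone? The forecaster reasoned that the ethoxy group would make the alkyne electron-rich at C9. That would force a nucleophilic C9 onto the nucleophilic O3 and an electron-poor C1 onto the electrophilic C5. The forecaster judged this a polarity mismatch at both new bonds. The trifluoromethyl group should make the alkyne electron-poor instead, with C9 open to attack by O3. That attack was thought to be electronically favoured. The forecaster concluded that the trifluoromethyl member would have the lower barrier by a clear margin.

For the energies, the setting, unless another is named: electronic energy, ωB97M-V/def2-TZVP//B3LYP-D3(BJ)/def2-SVP, the gas phase, with a barrier measured from the separated molecules. The blind forecast that the trifluoromethyl member would have the lower barrier holds: the barrier in electronic energy above the separated molecules at ωB97M-V/def2-TZVP//B3LYP-D3(BJ)/def2-SVP in the gas phase for the trifluoromethyl member, 10.5 kcal/mol, is lower than that for the ethoxy member, 15.9 kcal/mol. How wide is the gap between the two members? The barrier in electronic energy above the separated molecules at ωB97M-V/def2-TZVP//B3LYP-D3(BJ)/def2-SVP in the gas phase of the ethoxy member lies 5.4 kcal/mol above that of the trifluoromethyl member. The blind forecast of 4.0 kcal/mol for the gap by which the trifluoromethyl member would lie below the other, both barriers taken in electronic energy above the separated molecules at ωB97M-V/def2-TZVP//B3LYP-D3(BJ)/def2-SVP in the gas phase, came out 1.4 kcal/mol too small, which counts as a hit.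

Now go to the transition states, where in each member the reacting atoms form a ring of five atoms. The bond to look at now is C5-C1, the one that C1 gains. C5-C1 at the transition state of the trifluoromethyl member, 2.29 Å, is longer than that bond at the transition state of the ethoxy member, 2.23 Å. What about O3-C9, at the other alkyne carbon? O3-C9 at the transition state of the trifluoromethyl member, 2.20 Å, is shorter than that bond at the transition state of the ethoxy member, 2.33 Å.

How far have the two bonds come? Bond orders are Wiberg bond orders in the IAO basis, at B3LYP-D3(BJ)/def2-SVP. The mean share of their change in bond order that the two forming bonds have made at the transition state of the trifluoromethyl member, 20%, and that at the transition state of the ethoxy member, 20%, are about the same, and the transition state is early in both members. How evenly do they change? The synchronicity at the transition state of the trifluoromethyl member, 0.99, is larger than that at the transition state of the ethoxy member, 0.91, and at the transition state of the trifluoromethyl member, O3-C9 and C5-C1 are about equally far along. Where does each path end? The reaction energy in electronic energy between the separate, relaxed molecules of the two sides at ωB97M-V/def2-TZVP//B3LYP-D3(BJ)/def2-SVP in the gas phase for the ethoxy member, -87.5 kcal/mol, is higher than that for the trifluoromethyl member, -88.9 kcal/mol.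

Does the C5-C1 distance at the transition state go along with the barrier here?

In this pair the lower barrier in electronic energy above the separated molecules at ωB97M-V/def2-TZVP//B3LYP-D3(BJ)/def2-SVP in the gas phase goes with the longer C5-C1 distance at the transition state.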